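`[Cu:4]<-1(<-[P:2](C)(C)C)([B:3]2OCCO2)<-[CH:1](=[CH2:5]1)[C@]1([C@H](C(C)=C)C[C@@H](CC1)C(=C)CNC1CCCCC1)C`

The organic partner is a cyclohexane ring whose quaternary carbon carries a methyl group and the vinyl group C1-C5, and Cu4 holds that vinyl group side-on. Elsewhere on the ring sit an isopropenyl group and another alkene side chain that ends in a cyclohexylamino group. The step reads `[Cu:4]<-1(<-[P:2](C)(C)C)([B:3]2OCCO2)<-[CH:1](=[CH2:5]1)[C@]1([C@H](C(C)=C)C[C@@H](CC1)C(=C)CNC1CCCCC1)C>>[Cu:4](<-[P:2](C)(C)C)[C@H:1]([C@@]1(CC[C@@H](C(=C)CNC2CCCCC2)C[C@H]1C(C)=C)C)[CH2:5][B:3]1OCCO1`. The step is the shift of a boryl group from copper to the end carbon of a bound alkene. In the starting complex Cu4 holds trimethylphosphine and a boryl group, and the boron B3 sits in a ring closed by an ethylene bridge between its oxygens. Both energies and geometries were obtained with the neural network potential OrbMol v2; OrbMol v2 aims to copy ωB97M-V/def2-TZVPD, and a small network trained at this level on like steps corrected energies and geometries alike. Which atoms take part in the shift? By the drawing, C5-B3 forms, and Cu4-B3 and Cu4-C5 break. In the end form C1 carries Cu4 alongside the ring's quaternary carbon, and the phosphine remains on Cu4.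

The drawing leaves several questions open. Is the opposite placement of copper and boron on the alkene treated here? The drawing set the direction of addition, the calculation did not choose it, and the direction that puts Cu4 on C5 is not part of this account. Do the isopropenyl group and the side-chain alkene compete for copper in this account? No other reactive group of the molecule was tried. Does the account cover how the starting complex arises? This is a single step of the cycle, from a complex treated as already formed. What electronic state do the points carry? The complex was treated as a singlet throughout.

How does the shape change along the path? In the first minimum C1-C5 is 1.38 Å, at the saddle point 1.48 Å, in the second minimum 1.56 Å. What happens between copper and the carbon that keeps it? Cu4-C1 is 2.11 Å in the first minimum, 2.00 Å in the transition structure and 1.97 Å in the second minimum. Does boron leave copper early? Cu4-B3 is 2.04 Å in the first minimum and 2.05 Å at the transition state. And the end carbon? Cu4-C5 stands at 1.98 Å at the transition state, against 2.04 Å in the first minimum and 2.94 Å in the second minimum. C5-B3 is 1.56 Å in the second minimum. The saddle-point length of C5-B3 is left out, as the method fixes it less well. Does the phosphine stay in place? Cu4-P2 measures 2.16 Å at the saddle point, against 2.24 Å in the first minimum and 2.21 Å in the second minimum.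

How does the energy run? The measure is gas-phase electronic energy, from the starting form. The path crosses a saddle point 15.1 kcal/mol above the start. One initial conformer underlies the barrier. The step ends 14.3 kcal/mol below its start. The second minimum then lies behind a return barrier of 29.4 kcal/mol.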